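`C[N-:3][N+:4]#[C:6]c1ccc([N+](=O)[O-])cc1.C[C:5]#[C:1]C(F)F`

At the reactant end of the path, C6 and C1 share no bond, and N3 and C5 share none either. The change as drawn, with labels on the reacting atoms, is `C[N-:3][N+:4]#[C:6]c1ccc([N+](=O)[O-])cc1.C[C:5]#[C:1]C(F)F>>C[n:3]1[n:4][c:6](-c2ccc([N+](=O)[O-])cc2)[c:1](C(F)F)[c:5]1C`.

The left-hand molecule holds a chain of three reacting atoms. N3 carries a methyl group, is drawn as the anionic nitrogen and is joined to N4; N4 is drawn as the cationic nitrogen and holds a triple bond to C6; and C6 bears a benzene ring with a nitro group at the opposite position. The other molecule, `C[C:5]#[C:1]C(F)F`, is an alkyne: C5 and C1 are joined by a triple bond, C5 carries a methyl group and C1 a difluoromethyl group. As drawn, from left to right, this step is a 1,3-dipolar cycloaddition of a nitrile imine to an alkyne.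

The drawn product, `C[c:5]1[c:1](C(F)F)[c:6](-c2ccc([N+](=O)[O-])cc2)[n:4][n:3]1C`, has a five-membered ring of N3, N4, C6, C1 and C5, and each substituent stays on its atom: the methyl group on N3, the benzene ring on C6, the difluoromethyl group on C1 and the methyl group on C5. Two bonds form, C6-C1 and N3-C5. C6 meets the carbon that carries the difluoromethyl group, and N3 meets the carbon that carries the methyl group. In the ring of the product, C6-N4 and C1-C5 are drawn as triple bonds no longer.

The account of the path rests on two pairs of atoms, C6 with C1 and N3 with C5. For the energies, barriers are counted from the complex of the two partners; unless something else is named they are given in electronic energy, in the gas phase, at B3LYP-D3(BJ)/def2-SVP. For the bonds, the bond orders are of Wiberg's kind, in the IAO basis.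

Where do C6, C1, N3 and C5 stand at the opening of the path? At 2% of the stretch of the path in which the bonds change the electronic energy at B3LYP-D3(BJ)/def2-SVP in the gas phase is 9.9 kcal/mol above the complex of the two partners, with C6-C1 at 2.63 Å (bond order 0.07), N3-C5 at 2.64 Å (0.07).

The next matter is the saddle point between the two ends. Where on the path does the transition state lie? The transition state comes at 23% of the stretch of the path in which the bonds change. How high does it stand? The calculation gives a barrier of 12.4 kcal/mol in electronic energy above the complex of the two partners at B3LYP-D3(BJ)/def2-SVP in the gas phase. Beside that barrier stands a barrier of 12.2 kcal/mol in electronic energy above the complex of the two partners at ωB97M-V/def2-TZVP//B3LYP-D3(BJ)/def2-SVP in the gas phase. How far have the bond changes come at that saddle point? Judged by how far the bond changes have come at the transition state, 15% on average (under 40% early, over 60% late), the transition state is early; the per cent of the stretch says where it lies on the way, which is another measure. Along the path the bonds change in one stage.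

Attention now returns to C6-C1 and N3-C5, the two new bonds. At 49% of the stretch of the path in which the bonds change the electronic energy at B3LYP-D3(BJ)/def2-SVP in the gas phase is 1.1 kcal/mol above the complex of the two partners, with C6-C1 at 2.04 Å (bond order 0.59), N3-C5 at 2.06 Å (0.54). At 49% of that stretch the path is not yet at its end: the energy there lies 106.3 kcal/mol above the minimum at the product end of the path. Over the whole step, the calculation gives a reaction energy in electronic energy between the minima at the two ends of the path at B3LYP-D3(BJ)/def2-SVP in the gas phase that comes to -105.2 kcal/mol.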